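What changes, atom by atom, when this boron compound meets this aldehyde?

Start with what sits on the reacting atoms, as drawn in `C1CO[B:3]([CH2:1][CH:4]=[CH2:8])O1.FC(F)(F)[CH:5]=[O:7]>>FC(F)(F)[C@@H:5]([CH2:8][CH:4]=[CH2:1])[O:7][B:3]1OCCO1`. The step drawn here, read from left to right, is an allylboration of an aldehyde.

On the boron side, B3 carries two oxygens of a five-membered ring, closed by two methylene carbons, and its third bond goes to C1. C1 is a methylene carbon joined to C4, which bears one hydrogen and a double bond to the terminal methylene carbon C8. On the aldehyde side, C5 carries one hydrogen, a trifluoromethyl group and a double bond to O7.

Now the bonds. C8-C5 forms and B3-O7 forms, while C1-B3 breaks. C8-C4 drops to a single bond, O7-C5 drops to a single bond, and C4-C1 rises to a double bond. At the saddle point the reacting atoms form a ring of six atoms, in the boat shape. In the product, C1 is the terminal methylene carbon of the chain, and C5 is a stereocentre, with the configuration as drawn, bearing hydrogen, the trifluoromethyl group, O7 and C8.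

No structure was relaxed in a solvent model: each such model acts on the gas-phase geometries as they are; every barrier here is an electronic energy at B3LYP-D3(BJ)/def2-SVP; each barrier stands above the separated molecules. This step's barrier is 2.3 kcal/mol in the gas phase and 3.2 kcal/mol in a conductor-like polarizable continuum model of toluene; the shift with the change of medium is +0.9 kcal/mol. Among the steps counted for the class, 56 in all, eight of ten shifts lie from +0.4 kcal/mol to +1.3 kcal/mol, around a median of +0.7 kcal/mol; this step is one of the counted; it lies within that span. When a further step of the class is taken up, add 0.7 kcal/mol to the value in the gas phase, and the result estimates that step's barrier in the conductor-like model of toluene, plus or minus 0.6 kcal/mol (so far does the span reach from its median); the margin tells how well the one medium's barrier can stand in for the other's, nothing on the continuum model's accuracy; the margin of this class is larger than half of its median shift (0.6 kcal/mol against 0.7 kcal/mol): in eight of ten counted steps the barrier shifts the same way, by +0.4 kcal/mol at one end and +1.3 kcal/mol at the other. This step's barrier by the rule is 2.3 kcal/mol plus 0.7 kcal/mol, which is 3.0 kcal/mol, beside 3.2 kcal/mol computed in the conductor-like model of toluene; the gap, 0.2 kcal/mol, lies inside the margin; without the 0.7 kcal/mol of the rule the gap is 0.9 kcal/mol.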